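Let us start at the board with what the drawing gives us, `[CH2:1]=[N+:3]1CCC(=O)[N-:7]1` on one side and `[CH:2]#[C:9]c1ccco1` on the other. The first molecule is a five-membered ring that holds two nitrogens bonded to each other. N3 carries the formal positive charge and N7 the formal negative charge. On N3 sits an exocyclic methylene group, C1, joined to it by a double bond, and N3 also has a ring methylene group as a neighbour. N7 has the ring's carbonyl carbon as its neighbour, and a second ring methylene group joins that carbonyl carbon to the first. The second molecule is a terminal alkyne. C2 carries a hydrogen, and C9 carries a furan ring, attached through a ring carbon next to the furan oxygen.

With the atoms labelled, the whole step reads `O=C1CC[N+:3](=[CH2:1])[N-:7]1.c1coc([C:9]#[CH:2])c1>>O=C1CC[N:3]2[CH2:1][CH:2]=[C:9](c3ccco3)[N:7]12`.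

The step drawn here, read from left to right, is a 1,3-dipolar cycloaddition of an azomethine imine to an alkyne.

We read the two sides against each other. Two bonds form, C1-C2 and N7-C9. The methylene carbon C1 meets the alkyne carbon that bears the hydrogen, and N7 meets the alkyne carbon that bears the furan ring. C1-N3 drops to a single bond. C2-C9 is triple on the left and double on the right. The product holds two five-membered rings that share the two nitrogens, and the furan ring stands on the new carbon-carbon double bond.

We need a common language for the numbers. The level is B3LYP-D3(BJ)/def2-SVP in the gas phase, the energies are given in electronic energy and a barrier is counted from the complex of the two partners, unless something else is named. Charges are IAO charges and bond orders are Wiberg bond orders in the IAO basis.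

Where on the path does the transition state lie? The transition state is reached at 26% of the stretch of the path in which the bonds change.

We watch C1 and C2, and also N7 and C9. 25% of the way along the stretch of the path in which the bonds change, the electronic energy at B3LYP-D3(BJ)/def2-SVP in the gas phase lies 14.0 kcal/mol above the complex of the two partners; C1-C2 measures 2.11 Å (bond order 0.36), N7-C9 measures 2.63 Å (0.14).

How high is the climb? In the calculation, the climb comes out as a barrier that comes to 14.1 kcal/mol in electronic energy above the complex of the two partners at B3LYP-D3(BJ)/def2-SVP in the gas phase. Beside it stands a barrier that comes to 18.5 kcal/mol in electronic energy above the complex of the two partners at ωB97M-V/def2-TZVP//B3LYP-D3(BJ)/def2-SVP in the gas phase.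

Do C1-C2 and N7-C9 change together, or one after the other? Along the path N7-C9 lags behind C1-C2. Each of the two has its own place on the stretch: C1-C2 has made half of its change by 31% of the stretch of the path in which the bonds change, and N7-C9 has made half of its change by 70% of that stretch.

Now we return to the same pair of atoms at C1 and C2, and the pair at N7 and C9. 51% of the way along the stretch of the path in which the bonds change, the electronic energy at B3LYP-D3(BJ)/def2-SVP in the gas phase lies 3.1 kcal/mol above the complex of the two partners; C1-C2 measures 1.61 Å (bond order 0.87), N7-C9 measures 2.42 Å (0.31). At 51% of that stretch the path is not yet at its end: the energy there lies 49.3 kcal/mol above the minimum at the product end of the path. The calculation gives a -46.2 kcal/mol reaction energy in electronic energy between the minima at the two ends of the path at B3LYP-D3(BJ)/def2-SVP in the gas phase.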